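We begin with the groups that flank the moving bond, and the first drawing on the board is `Fc1c(OC)c[c:5]([c:7]([cH:6]1)-[c:2]1[c:8](C)nn2[c:3]1[n:4]c(nc2NC(CC)CC)C)C`, molecule A. Around C2-C7 of molecule A, C8 bears a methyl group, C3 belongs to a fused ring, C6 bears a hydrogen and C5 bears a methyl group. Bond C2-C7 ties a benzene ring to a fused ring system, in which a five-membered ring shares an edge with a six-membered ring that holds nitrogen N4 beside C3. Further out on the benzene ring we write a fluorine and a methoxy group, and on the six-membered ring an amino group carrying a branched alkyl chain.

Our second drawing is `[c:10]1(-[c:9]2[c:15]3c(cccc3)nc[cH:11]2)[c:16](C)n(-c2ccccc2)n[c:12]1[CH3:14]`, molecule B. Around C10-C9 of molecule B, C12 bears a methyl group, C16 bears a methyl group, C15 belongs to a fused ring and C11 bears a hydrogen. Here C10 sits in a pyrazole ring with a phenyl group on one nitrogen, and C9 sits in the pyridine ring of a quinoline, at the carbon across from the ring nitrogen.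

The third is `C(=C1/S/C(N(C)C1=O)=N\C)/c1c[c:20]([n:17](-[c:23]2[cH:18]ccc3cccc[c:22]23)[c:24]1C)[CH3:19]`, molecule C. Around N17-C23 of molecule C, C22 belongs to a fused ring, C18 bears a hydrogen, C20 bears a methyl group and C24 bears a methyl group. This time the axis runs from a ring nitrogen to a carbon: N17 belongs to a pyrrole ring, and C23 to a naphthalene, at the carbon beside the ring fusion. Through one exocyclic carbon, the pyrrole also carries a five-membered thiazolidinone ring with a carbonyl group, a methyl group on its ring nitrogen and a methylimino group.

The step, each time, is a biaryl-type turn through the plane. We keep that single motion in view and walk each drawing along it, marking on each ring the edges that meet on either side of the bond. The origin of both geometries and energies is OrbMol v2, a neural network potential. We take the drawings in their order. Going through the plane brings C3 of molecule A past C6 and C8 past C5. The twist about C2-C7 of molecule A moves from about 60° through 0° at the top of the barrier to about 60°. Where C3 of molecule A passes C6, N4···H6 closes to 2.01 Å at the top of the barrier.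

We turn now to the quinoline and its pyrazole partner. In the flat form of molecule B C12 lines up with C11, and C16 with C15. The twist about C10-C9 of molecule B goes from about 55° in the starting form to 13° at the top of the barrier and to about 65° in the final form. At the top of the barrier, where C12 of molecule B meets C11, H14···H11 is down to 1.96 Å.

Last on the board, we turn the pyrrole against the naphthalene. At the top of the barrier C20 of molecule C faces C18 and C24 faces C22. The twist of one ring against the other of molecule C reads 17° at the top of the barrier, against about 85° in the starting form and about 85° in the final form. Where C20 of molecule C passes C18, H19···H18 closes to 1.91 Å at the top of the barrier. The potential aims to copy ωB97M-V with def2-TZVPD.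

How do the barriers rank, from the first drawing to the last?

The measure is gas-phase electronic energy, from the starting form. We write down a saddle point 12.4 kcal/mol above the start for molecule A and a barrier of 18.8 kcal/mol for molecule B. The board then takes a 37.4 kcal/mol barrier for molecule C. Each barrier comes from one starting conformer only. The end of molecule A lies at 0.0 kcal/mol against the start, which counts as level. The end of molecule B lies at 0.3 kcal/mol against the start, which counts as level. The end minus the start of molecule C comes to 0.0 kcal/mol, and the two count as level. Ranked by rising barrier: molecule A, molecule B, molecule C. We leave the branched alkyl chain, the phenyl group and the thiazolidinone ring on the board, and the fluorine and the methoxy group stay there too. These molecules differ in more than the groups next to the axis. With each path drawn from start to end, we put the pen down. Each molecule has one located transition state here, and others may exist.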